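The alkene `C[C:8](C)=[CH:9]C(F)(F)F` carries two methyl groups on C8 and, on C9, a hydrogen and a trifluoromethyl group. The alkene `C[C:8](C)=[CH:9]C1CC1` has the same two methyl groups on C8 and a cyclopropyl group in that place on C9. Their common partner is `C[C:6]#[N+:2][CH2-:1]`, a chain of C1, N2 and C6 with a methylene end at C1 and a methyl group on C6. As drawn, N2 bears the formal positive charge and C1 the formal negative one.

What happens to these atoms? The reaction as drawn is `C[C:6]#[N+:2][CH2-:1].C[C:8](C)=[CH:9]C(F)(F)F>>C[C:6]1=[N:2][CH2:1][C:8](C)(C)[C@@H:9]1C(F)(F)F`, and the cyclopropyl member is written alike: `C[C:6]#[N+:2][CH2-:1].C[C:8](C)=[CH:9]C1CC1>>C[C:6]1=[N:2][CH2:1][C:8](C)(C)[C@@H:9]1C1CC1`. Two bonds form, C1-C8 and C6-C9, and the product holds C6, N2, C1, C8 and C9 in one ring. The group that varies sits directly on C9, an atom that gains a bond.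

What should that group do to the barrier? The forecaster reasoned that the methylene end at C1 would be strongly nucleophilic. It reasoned that donation from the dipole into the empty orbital of the alkene would govern the reaction. The forecaster thought that a trifluoromethyl group would pull electron density out of the double bond and lower that accepting orbital. The forecaster expected C8 to be the natural site for attack by C1 in that alkene. The forecaster judged the cyclopropyl group a mild donor that would make its alkene a poorer partner. The forecaster concluded that the trifluoromethyl member would have the lower barrier, and that the margin would be moderate.

The level is ωB97M-V/def2-TZVP//B3LYP-D3(BJ)/def2-SVP in the gas phase, the energies are given in electronic energy and a barrier is counted from the separated molecules, unless something else is named. Concerning which member has which barrier, the blind forecast that the trifluoromethyl member would have the lower barrier holds: the barrier in electronic energy above the separated molecules at ωB97M-V/def2-TZVP//B3LYP-D3(BJ)/def2-SVP in the gas phase for the cyclopropyl member, 10.6 kcal/mol, is higher than that for the trifluoromethyl member, 4.9 kcal/mol. The blind forecast of 3.0 kcal/mol for the gap by which the trifluoromethyl member would lie below the other, both barriers taken in electronic energy above the separated molecules at ωB97M-V/def2-TZVP//B3LYP-D3(BJ)/def2-SVP in the gas phase, came out 2.7 kcal/mol too small. Read from the trifluoromethyl group to the cyclopropyl group on C9, the barrier in electronic energy above the separated molecules at ωB97M-V/def2-TZVP//B3LYP-D3(BJ)/def2-SVP in the gas phase of the cyclopropyl member lies 5.7 kcal/mol above that of the trifluoromethyl member.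

What does each transition state look like? By bond order is meant the Wiberg bond order in the IAO basis, at B3LYP-D3(BJ)/def2-SVP. The change sits on C9, and the bond to ask about is C6-C9. C6-C9 at the transition state of the cyclopropyl member, 2.41 Å, is shorter than that bond at the transition state of the trifluoromethyl member, 2.45 Å. The bond at C8, the carbon with the two methyl groups, is C1-C8. The two members are about the same in the C1-C8 distance and the mean share of their change in bond order that the two forming bonds have made, all at the transition state.

How do the two forming bonds compare inside each member? C1-C8 at the transition state of the trifluoromethyl member, 2.52 Å, is longer than C6-C9, 2.45 Å, and C6-C9 at the transition state of the cyclopropyl member, 2.41 Å, is shorter than C1-C8, 2.50 Å.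

How far along is each bond in its own member? C1-C8 and C6-C9 are about equally far along at the transition state of the trifluoromethyl member, and C1-C8 and C6-C9 are about equally far along at the transition state of the cyclopropyl member.

How evenly do the two bonds change? The synchronicity at the transition state of the cyclopropyl member, 1.00, is larger than that at the transition state of the trifluoromethyl member, 0.92.

Where on the path do these structures stand? The transition state is early in both members.

Where does the step end? The reaction energy in electronic energy between the separate, relaxed molecules of the two sides at ωB97M-V/def2-TZVP//B3LYP-D3(BJ)/def2-SVP in the gas phase for the trifluoromethyl member, -77.4 kcal/mol, and that for the cyclopropyl member, -76.8 kcal/mol, are about the same.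

What of the barriers at the level of the geometries? The barrier in electronic energy above the separated molecules at B3LYP-D3(BJ)/def2-SVP in the gas phase for the trifluoromethyl member, 0.8 kcal/mol, is lower than that for the cyclopropyl member, 7.6 kcal/mol.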